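The reactant `NNCCCC(=O)O` is a chain with a hydrazine unit at one end and a carboxylic acid group at the other. With labels it is `O[C:9](CC[CH2:1][NH:5][NH2:6])=[O:3]`. C1 is a methylene carbon that carries N5, and N5 is bonded to the terminal nitrogen N6, which bears H6. Two further methylene groups separate C1 from the carboxyl carbon C9. C9 carries a hydroxyl group and the carbonyl oxygen O3.

Which bonds must change to reach the products? The products are `O[C:9]1([OH:3])CC[CH2:1]1`, a four-membered carbon ring with two hydroxyl groups on one carbon, and `[H]/[N:6]=[N:5]/[H]`. The C1-C9 bond forms and the O3-H6 bond forms. The C1-N5 bond breaks and the N6-H6 bond breaks. N5-N6 rises to a double bond, and C9-O3 drops to a single bond. At the transition state the reacting atoms form a ring of six atoms.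

What would one expect from the structures alone? The forecaster reasoned that an unactivated methylene carbon has nothing to steady the negative character it must carry as it lets go of nitrogen. It reasoned also that the nitrogen fragment departs poorly and that a small ring has to close, so the barrier should exceed that of ordinary pericyclic steps. The forecaster thought that the change at carbon is the hard part and that oxygen would become basic enough to take the hydrogen only afterwards. C1-N5 was therefore expected to change before O3-H6. The forecaster judged that the step costs energy overall, so the transition state should be late. The forecaster concluded that the carbon changes and the hydrogen shift should appear as two stages along the path.

Two conventions come before the numbers. For the energies, barriers are counted from the minimum at the reactant end of the path; unless something else is named they are given in electronic energy, in the gas phase, at B3LYP-D3(BJ)/def2-SVP. For the bonds, bond orders are Wiberg bond orders in the IAO basis.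

Where do the atoms stand near the reactant end of the path? The things to look at are the distance between C1 and C9 and the position of H6 between N6 and O3: at 2% of the stretch of the path in which the bonds change the electronic energy at B3LYP-D3(BJ)/def2-SVP in the gas phase is 23.6 kcal/mol above the minimum at the reactant end of the path, with C1-C9 at 2.69 Å (bond order 0.01), O3-H6 at 1.82 Å (0.05), C1-N5 at 1.63 Å (0.95), N6-H6 at 1.02 Å (0.86).

How high is the top? The path passes over a barrier of 86.4 kcal/mol in electronic energy above the minimum at the reactant end of the path at B3LYP-D3(BJ)/def2-SVP in the gas phase. On the same geometries the second method yields a barrier of 95.6 kcal/mol in electronic energy above the minimum at the reactant end of the path at ωB97M-V/def2-TZVP//B3LYP-D3(BJ)/def2-SVP in the gas phase. Concerning the height, the blind forecast of 58.0 kcal/mol for the barrier in electronic energy above the minimum at the reactant end of the path at B3LYP-D3(BJ)/def2-SVP in the gas phase came out 28.4 kcal/mol too low.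

Where on the path does the top lie? In the calculation, the transition state comes at 67% of the stretch of the path in which the bonds change. As to its position, the blind forecast that the transition state would be late does not hold: judged by how far the bond changes have come, the transition state is central.

How far has each bond come at that point? There, at the transition state, C1-N5 is further along than O3-H6, and N6-H6 and O3-H6 are about equally far along at the transition state.

Do the bonds change one after the other? For the two bonds at carbon, C1-N5 is half changed at 54% of the stretch of the path in which the bonds change, while C1-C9 is half changed at 66% of that stretch. For the bond to oxygen, O3-H6 is half changed at 67% of that stretch. Turning to the sequence: the blind forecast that C1-N5 would change before O3-H6 along the path has the numbers leaning its way: they put C1-N5 ahead, though not by enough on every measure for a firm call. The forecast that the path would run in two stages does not hold: along the path the bonds change in one stage.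

What is left to look at near the product end? The same four bonds are followed once again, now with the ring carbon atoms and the departing nitrogen fragment in view: at 99% of the stretch of the path in which the bonds change the electronic energy at B3LYP-D3(BJ)/def2-SVP in the gas phase is 57.5 kcal/mol above the minimum at the reactant end of the path, with C1-C9 at 1.63 Å (bond order 0.92), O3-H6 at 0.99 Å (0.73), C1-N5 at 2.73 Å (0.02), N6-H6 at 1.67 Å (0.15).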